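The forecaster's first thought on seeing `C[O:3][CH2:1][C@@:9](C)(O)[NH:5]N>>C[O:3][C@@:9](C)(O)[CH2:1][NH:5]N` was of a single event that should swap two substituents between neighbouring carbons.

Read the drawing with me. C1 is a methylene carrying the methoxy oxygen O3, and it is joined to C9, which bears a methyl, a hydroxyl and the nitrogen N5 of a hydrazine chain. In the product O3 stands on C9 and N5 stands on C1. So C1-O3 and C9-N5 break, while C1-N5 and C9-O3 form, and the bond between the two carbons stays.

What would you picture for that swap? The forecaster pictured a ring of four atoms, C1, O3, C9 and N5, with each heteroatom bridging the two carbons. It judged this exchange to be orbital-forbidden in the suprafacial sense. It reasoned that the hydroxyl on C9 should ease the loosening of C9-N5. It concluded that the forbidden character should outweigh that help in setting the barrier.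

Where on the path should the saddle point lie? The two ends were expected to be near balance in energy. The forecaster argued that two oxygens on one carbon should give the product a slight edge. It concluded that the transition state should sit near the midpoint.

And the lengths? The bridging nitrogen should sit roughly equidistant from the two carbons. The forecaster reasoned that the bond to the tertiary C9 should be somewhat longer than the one to the primary C1.

Now to the calculation. Before any energy, fix the terms: the level is ωB97M-V/def2-TZVP//B3LYP-D3(BJ)/def2-SVP in the gas phase and the energies are given in electronic energy, unless something else is named; a barrier is counted from the minimum at the reactant end of the path.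

How high is the climb? The calculation gives a barrier in electronic energy above the minimum at the reactant end of the path at ωB97M-V/def2-TZVP//B3LYP-D3(BJ)/def2-SVP in the gas phase that comes to 85.1 kcal/mol. The blind forecast of 58.0 kcal/mol for the barrier in electronic energy above the minimum at the reactant end of the path at ωB97M-V/def2-TZVP//B3LYP-D3(BJ)/def2-SVP in the gas phase came out 27.1 kcal/mol too low. For the step as a whole you get a -2.4 kcal/mol reaction energy in electronic energy between the minima at the two ends of the path at ωB97M-V/def2-TZVP//B3LYP-D3(BJ)/def2-SVP in the gas phase.

Back to the geometry, and to nitrogen. Take its new bond as it stands in the product: you find C1-N5 at 1.45 Å at the product end of the path. The saddle point has C1-N5 at 1.65 Å at the transition state. The forecast of 2.05 Å for C1-N5 came out 0.40 Å too long.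

The bond that nitrogen gives up opens the path as C9-N5 at 1.45 Å at the reactant end of the path. On the saddle point you read C9-N5 at 1.77 Å at the transition state. The forecast of 2.15 Å for C9-N5 came out 0.38 Å too long.

What about oxygen? Its old bond is C1-O3 at 1.40 Å at the reactant end of the path, and its new one is C9-O3 at 1.42 Å at the product end of the path. Between those two ends, C1-O3 at the transition state, 2.16 Å, is shorter than C9-O3, 2.38 Å.

Two further quantities come in here: the bond orders are of Wiberg's kind, in the IAO basis and the charges are IAO charges, at B3LYP-D3(BJ)/def2-SVP. Begin with the two heteroatoms. For the oxygen, the path runs from a charge of -0.39 e on O3 at the reactant end of the path to a charge of -0.74 e on O3 at the transition state. For the nitrogen, it runs from a charge of -0.32 e on N5 at the reactant end of the path to a charge of -0.23 e on N5 at the transition state.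

Now the bonds themselves. On the nitrogen side the saddle point holds C1-N5 with a bond order of 0.68 and C9-N5 with a bond order of 0.55. On the oxygen side it holds C1-O3 with a bond order of 0.19 and C9-O3 with a bond order of 0.08.

How far has each one come? C1-N5 has covered 66% of the way to its product bond order, and C9-N5 has covered 46% of the way to its product bond order. C1-O3 has covered 83% of the way to its product bond order, while C9-O3 has covered 5% of the way to its product bond order.

Which bond trails the others? Along the path C9-O3 lags behind C1-O3, and along the path C9-O3 lags behind C9-N5. Likewise, along the path C1-N5 changes before C9-O3. The calculation also reports a synchronicity of 0.67 at the transition state. The path runs in one stage. The four forming and breaking bonds have made 50% of their change in bond order on average at the transition state.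

That brings you to the position of the saddle point on the path: the blind forecast that the transition state would be central holds: this is a central transition state.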